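What did the forecaster have in hand? It saw the drawn step, `C[S:4]Cc1ccoc1.C=C[CH2:2][Cl:8]>>C=C[CH2:2][S@+:4](C)Cc1ccoc1.[Cl-:8]`, with the level, the medium and the two bonds that change, and it saw none of the calculation's numbers.

The step drawn here, read from left to right, is a bimolecular alkylation of a sulfide by an alkyl halide to a sulfonium salt. Partner A is `C[S:4]Cc1ccoc1`, which bears S4, and partner B is `C=C[CH2:2][Cl:8]`, which bears C2 and Cl8.

The drawing itself settles a few things. S4 carries a methyl group and a methylene group, and that methylene joins a five-membered ring holding one oxygen atom. C2 is a methylene carbon between Cl8 and a carbon-carbon double bond. On the right of the arrow, S4 bears three carbon groups and a formal positive charge, and Cl8 stands alone as a chloride anion. S4-C2 forms in this step and C2-Cl8 breaks. The drawing leaves open how high the climb is, how long the two bonds are at the transition state, and where that transition state sits on the path.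

The forecaster reasoned that the sulfur of partner A would be a good nucleophile toward a soft carbon. It thought the ring-bearing group on sulfur would temper that strength slightly. The forecaster expected the adjacent double bond to activate C2 for backside displacement, and it judged chloride a moderately good leaving group. The forecaster concluded that these points would lead to one definite barrier for neutral molecules forming ions. The carbon-chlorine bond should be stretched at the transition state, and the forming sulfur-carbon bond should still be long. The forecaster reasoned that both bonds would be partly advanced, so the transition state should be central.

Now to what has to be known, one item at a time. What length does the breaking bond start from, and what length does it reach? The optimised structures have C2-Cl8 at 1.85 Å at the reactant end of the path and C2-Cl8 at 2.47 Å at the transition state. The forecast of 2.30 Å for C2-Cl8 came out 0.17 Å too short.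

And the bond that forms? The calculation has S4-C2 at 1.85 Å at the product end of the path and S4-C2 at 2.63 Å at the transition state. The forecast of 2.40 Å for S4-C2 came out 0.23 Å too short.

What does it cost to bring the atoms to that arrangement? Any answer needs its terms fixed. Barriers are counted from the separated molecules; unless something else is named they are given in electronic energy, in a conductor-like polarizable continuum model of acetonitrile, at ωB97M-V/def2-TZVP//B3LYP-D3(BJ)/ma-def2-SVP (with p functions on hydrogen); the geometries were optimised in that medium too.

What separates the two sides of the drawn step? Between them stands a reaction energy of -0.5 kcal/mol in electronic energy between the separate, relaxed molecules of the two sides at ωB97M-V/def2-TZVP//B3LYP-D3(BJ)/ma-def2-SVP (with p functions on hydrogen) in a conductor-like polarizable continuum model of acetonitrile.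

Which frontier orbitals of the pair lie nearer each other? The gap from the HOMO of partner A to the LUMO of partner B at B3LYP-D3(BJ)/ma-def2-SVP (with p functions on hydrogen), 5.4 eV, is smaller than the gap from the HOMO of partner B to the LUMO of partner A at B3LYP-D3(BJ)/ma-def2-SVP (with p functions on hydrogen), 7.4 eV.

Which partner has to be deformed on the way up, and what does the contact between the two return? The 0.1 kcal/mol of electronic energy to distort partner A, the 17.6 kcal/mol of electronic energy to distort partner B and the electronic interaction energy of -10.4 kcal/mol between them add up to the barrier of 7.3 kcal/mol in electronic energy above the separated molecules at B3LYP-D3(BJ)/ma-def2-SVP (with p functions on hydrogen) in a conductor-like polarizable continuum model of acetonitrile.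

How high, then, is the climb? The calculated climb comes out as a barrier of 18.7 kcal/mol in electronic energy above the separated molecules at ωB97M-V/def2-TZVP//B3LYP-D3(BJ)/ma-def2-SVP (with p functions on hydrogen) in a conductor-like polarizable continuum model of acetonitrile. The blind forecast of 22.0 kcal/mol for the barrier in electronic energy above the separated molecules at ωB97M-V/def2-TZVP//B3LYP-D3(BJ)/ma-def2-SVP (with p functions on hydrogen) in a conductor-like polarizable continuum model of acetonitrile came out 3.3 kcal/mol too high.

One question remains: where on the path does the transition state sit? The shape of the path comes into it, and the path has a single stage. Charges and bond orders also need a definition: the bond orders are of Wiberg's kind, in the IAO basis and the charges are IAO charges, at B3LYP-D3(BJ)/ma-def2-SVP (with p functions on hydrogen).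

Consider the leaving atom, which carries -0.19 e on Cl8 at the reactant end of the path and -0.69 e on Cl8 at the transition state. The sulfur atom carries 0.03 e on S4 at the reactant end of the path and 0.24 e on S4 at the transition state.

The two bonds can then be read directly, with a bond order of 0.29 for S4-C2 and a bond order of 0.36 for C2-Cl8. Set against their end points, S4-C2 has made 31% of its change in bond order, and C2-Cl8 has made 62% of its change in bond order. The two forming and breaking bonds have made 47% of their change in bond order on average. The blind forecast that the transition state would be central holds: the saddle point is central.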